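Before trusting any barrier, look at what is drawn. In `[H]/N=[C:2](/C)[O:9][C:7](=C)[OH:5]`, C2 carries an imine nitrogen with its hydrogen, a methyl group and the bridging oxygen O9. O9 leads on to C7, which bears a terminal methylene group by a double bond and the hydroxyl oxygen O5. The products are `[H]/N=[C:2](/C)[OH:5]` and `C=[C:7]=[O:9]`. Reading one side against the other, the hydroxyl group leaves C7 and ends up on C2, while O9 stays with C7. So C2-O5 forms, C2-O9 breaks and C7-O5 breaks. C7-O9 rises to a double bond, giving the cumulated carbon-carbon-oxygen unit of the second product.

What shape must the saddle point take for such an exchange? In the calculation the reacting atoms C2, O9, C7 and O5 form a ring of four atoms there.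

How high is the climb, and from where is it counted? That has to be fixed before any value means anything: energies are given in electronic energy at B3LYP-D3(BJ)/def2-SVP in the gas phase, unless something else is named, and a barrier is counted from the minimum at the reactant end of the path. The saddle point and the minima on both sides were optimised at that level, and every other level is a single point on those structures. The optimisation level itself yields a barrier in electronic energy above the minimum at the reactant end of the path at B3LYP-D3(BJ)/def2-SVP in the gas phase that comes to 51.8 kcal/mol. What is left once the products have separated along the path? The same calculation finds a reaction energy of 4.9 kcal/mol in electronic energy between the minima at the two ends of the path at B3LYP-D3(BJ)/def2-SVP in the gas phase.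

A sceptic now asks how far these values depend on the level named with them. Take the dispersion correction away and keep the rest: the step then has a barrier in electronic energy above the minimum at the reactant end of the path at B3LYP/def2-SVP//B3LYP-D3(BJ)/def2-SVP in the gas phase that comes to 52.4 kcal/mol. Set against the optimisation level, going from B3LYP-D3(BJ)/def2-SVP to B3LYP/def2-SVP//B3LYP-D3(BJ)/def2-SVP, in electronic energy in the gas phase, moves the barrier, counted from the minimum at the reactant end of the path, by 0.6 kcal/mol, which counts as about the same. The accompanying energy balance is a reaction energy of 3.7 kcal/mol in electronic energy between the minima at the two ends of the path at B3LYP/def2-SVP//B3LYP-D3(BJ)/def2-SVP in the gas phase.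

Next come the two levels with the other basis set. One of them assigns the step a barrier in electronic energy above the minimum at the reactant end of the path at M06-2X/def2-TZVP//B3LYP-D3(BJ)/def2-SVP in the gas phase that comes to 55.6 kcal/mol, beside a reaction energy of 5.1 kcal/mol in electronic energy between the minima at the two ends of the path at M06-2X/def2-TZVP//B3LYP-D3(BJ)/def2-SVP in the gas phase. As for the shift, going from B3LYP-D3(BJ)/def2-SVP to M06-2X/def2-TZVP//B3LYP-D3(BJ)/def2-SVP, in electronic energy in the gas phase, raises the barrier, counted from the minimum at the reactant end of the path, by 3.8 kcal/mol.

What does the remaining level say? Here the computed values are a barrier in electronic energy above the minimum at the reactant end of the path at ωB97M-V/def2-TZVP//B3LYP-D3(BJ)/def2-SVP in the gas phase that comes to 52.3 kcal/mol and a reaction energy of 3.2 kcal/mol in electronic energy between the minima at the two ends of the path at ωB97M-V/def2-TZVP//B3LYP-D3(BJ)/def2-SVP in the gas phase. For the barrier, going from B3LYP-D3(BJ)/def2-SVP to ωB97M-V/def2-TZVP//B3LYP-D3(BJ)/def2-SVP, in electronic energy in the gas phase, moves the barrier, counted from the minimum at the reactant end of the path, by 0.5 kcal/mol, which counts as about the same.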